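In `CC(C)C[C:7]([CH2:5][B:4](C)C)=[O:8]>>CC(C)C[C:7](=[CH2:5])[O:8][B:4](C)C` you have to make B4-O8 and break B4-C5. Two other bonds change their order in the same step: C5-C7 rises to a double bond, and C7-O8 drops to a single bond. The step drawn here, read from left to right, is a 1,3-shift of boron from carbon to oxygen in an alpha-boryl ketone.

Start with the reactant, `C[B:4](C)[CH2:5][C:7](=[O:8])CC(C)C`. What do you see at C7? It is the carbonyl carbon, with O8 attached by a double bond. Two carbons complete its set of neighbours: C5 on one side, and on the other the methylene carbon of an isobutyl group, whose next carbon carries two methyl groups. What sits on C5? It carries two hydrogens, and it is joined to C7 and to B4. And what about B4? As drawn it has three bonds, one to C5 and one to each of its two methyl groups. No formal charge is drawn on any atom.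

Now turn to the product, `[CH2:5]=[C:7](CC(C)C)[O:8][B:4](C)C`. Where has boron gone? O8 now stands between C7 and B4, joined to each by a single bond. B4 again has three bonds as drawn: one to O8 and one to each of the same two methyl groups. C7 still carries O8 and the isobutyl group, and its third neighbour is C5, now a methylene end with its two hydrogens, joined to C7 by a double bond.

What has entered or left? Nothing has: one neutral molecule goes to one neutral molecule, and the atoms on the left are the atoms on the right. Which atoms are involved in the changes? There are four, B4, C5, C7 and O8. No bond to hydrogen changes, and the isobutyl group and the two methyl groups on boron stay attached as they were. So you have two bonds to watch, B4-O8 and B4-C5, along the path that joins these two structures. Where on that path does the saddle point stand?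

Counted from the minimum at the reactant end of the path, the energies are electronic, at B3LYP-D3(BJ)/def2-SVP in the gas phase; how far a bond has come is measured by the share made of its change in Wiberg bond order from end to end of the path. 8.6 kcal/mol up to the saddle point, -18.2 kcal/mol from end to end of the path. At the saddle point B4-O8 measures 1.56 Å (bond order 0.72) and B4-C5 measures 1.90 Å (bond order 0.54). On the mean the two forming and breaking bonds have come 51% of their way at the saddle point; the 32 steps of its class computed alike show a median of 52%, eight of ten between 50% and 54%: this step lies at the lower edge of that span, within a point of its end. These steps split at their median reaction energy, -14.0 kcal/mol: the more downhill half has its saddle points at a median of 51%, the other half at 52%: within a point of each other: in this class the two halves do not part; this step is of the more downhill half. Beside two other classes computed alike, from the most downhill on, each with its median reaction energy and the median of how far the bonds have come at its saddle points: 123 steps of the kind a 1,3-dipolar cycloaddition of an azomethine ylide to an alkyne: -67.2 kcal/mol, 21%; this step's own class, 32 steps: -14.0 kcal/mol, 52%; 35 steps of the kind a [2+2] cycloreversion of a beta-lactam to an alkene and an isocyanate: +13.6 kcal/mol, 66%. Within 2 points of the median of this step's class: there lie eight of ten or more of its steps, and so much a next step of the class has to allow for.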